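`[CH2:6]=[CH:1][CH:2]=[CH2:3].C/[CH:8]=[CH:7]/C=O`

The bonds change in a ring of six atoms at the saddle point, made up of C6, C1, C2 and C3 of the diene `C=CC=C` and C7 and C8 of the alkene partner `C/C=C/C=O`. With labels the reaction is `[CH2:6]=[CH:1][CH:2]=[CH2:3].C/[CH:8]=[CH:7]/C=O>>C[C@H:8]1[CH2:6][CH:1]=[CH:2][CH2:3][C@@H:7]1C=O`. Two bonds form: C6-C8 is a new bond and C3-C7 is a new bond. Within the diene, C6-C1 drops to a single bond and C2-C3 drops to a single bond, while C1-C2 rises to a double bond. In the other molecule C8-C7 drops to a single bond. C8 bears the methyl group and C7 the aldehyde group, and both become stereocentres of the product `C[C@H]1CC=CC[C@@H]1C=O`, a ring of six carbon atoms as drawn. The saddle point is endo, with the diene s-cis. This saddle point and the minima on both sides were optimised at B3LYP-D3(BJ)/def2-SVP; each of the remaining levels is a single-point evaluation on those structures.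

How high is the barrier at the level of the geometries, and what does each further level give for it? A convention is needed here: what follows is electronic energy at B3LYP-D3(BJ)/def2-SVP in the gas phase wherever nothing else is named, with each barrier counted from the separated molecules. The optimised structures yield a barrier in electronic energy above the separated molecules at B3LYP-D3(BJ)/def2-SVP in the gas phase that comes to 12.5 kcal/mol. The product side comes with a -40.9 kcal/mol reaction energy in electronic energy between the separate, relaxed molecules of the two sides at B3LYP-D3(BJ)/def2-SVP in the gas phase.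

What happens when the D3(BJ) term is left out of the level's name? The single points return a barrier in electronic energy above the separated molecules at B3LYP/def2-SVP//B3LYP-D3(BJ)/def2-SVP in the gas phase that comes to 22.6 kcal/mol. Against the level of the geometries, going from B3LYP-D3(BJ)/def2-SVP to B3LYP/def2-SVP//B3LYP-D3(BJ)/def2-SVP, in electronic energy in the gas phase, raises the barrier, counted from the separated molecules, by 10.0 kcal/mol. The matching energy of reaction is a -31.8 kcal/mol reaction energy in electronic energy between the separate, relaxed molecules of the two sides at B3LYP/def2-SVP//B3LYP-D3(BJ)/def2-SVP in the gas phase.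

What does the second basis set give? The calculation finds a barrier in electronic energy above the separated molecules at B3LYP-D3(BJ)/def2-TZVP//B3LYP-D3(BJ)/def2-SVP in the gas phase that comes to 16.9 kcal/mol. Here going from B3LYP-D3(BJ)/def2-SVP to B3LYP-D3(BJ)/def2-TZVP//B3LYP-D3(BJ)/def2-SVP, in electronic energy in the gas phase, raises the barrier, counted from the separated molecules, by 4.3 kcal/mol.

Three further levels use that same basis set. One of them has a barrier in electronic energy above the separated molecules at M06-2X/def2-TZVP//B3LYP-D3(BJ)/def2-SVP in the gas phase that comes to 18.0 kcal/mol, and going from B3LYP-D3(BJ)/def2-SVP to M06-2X/def2-TZVP//B3LYP-D3(BJ)/def2-SVP, in electronic energy in the gas phase, raises the barrier, counted from the separated molecules, by 5.5 kcal/mol. Next comes a barrier in electronic energy above the separated molecules at ωB97M-V/def2-TZVP//B3LYP-D3(BJ)/def2-SVP in the gas phase that comes to 19.2 kcal/mol, and going from B3LYP-D3(BJ)/def2-SVP to ωB97M-V/def2-TZVP//B3LYP-D3(BJ)/def2-SVP, in electronic energy in the gas phase, raises the barrier, counted from the separated molecules, by 6.6 kcal/mol. The remaining level has a barrier in electronic energy above the separated molecules at ωB97X-D/def2-TZVP//B3LYP-D3(BJ)/def2-SVP in the gas phase that comes to 20.3 kcal/mol, and going from B3LYP-D3(BJ)/def2-SVP to ωB97X-D/def2-TZVP//B3LYP-D3(BJ)/def2-SVP, in electronic energy in the gas phase, raises the barrier, counted from the separated molecules, by 7.7 kcal/mol.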